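`O=[S@@:2]1[CH2:1][CH:6]=[CH:4][CH2:8][O:3]1>>O=[S:2]=[O:3].[CH2:1]=[CH:6][CH:4]=[CH2:8]`

`COc1ccc([C:6]2=[CH:4][CH2:8][O:3][S@:2](=O)[CH2:1]2)cc1>>COc1ccc([C:6]([CH:4]=[CH2:8])=[CH2:1])cc1.O=[S:2]=[O:3]`

The two reactions drawn here belong to one class: read from left to right, each is a retro-hetero-Diels-Alder loss of sulfur dioxide from a sultine to a diene.

The single change between the two structures is the group on C6: the hydrogen member carries a hydrogen atom at this carbon, and the 4-methoxyphenyl member carries a 4-methoxyphenyl group, a benzene ring with a methoxy group opposite its point of attachment. Each reactant is a six-membered ring of one sulfur, one oxygen and four carbon atoms. Going round the ring, S2 is bonded to C1, C1 to C6, C6 by a double bond to C4, C4 to C8, C8 to O3, and O3 back to S2. S2 also bears a doubly bonded oxygen atom outside the ring. In each reaction two bonds break, C1-S2 and C8-O3. C1-C6 and C4-C8 each rise to a double bond, C6-C4 drops to a single bond, and O3-S2 rises to a double bond. C6 keeps its three bond partners and stands next to C1, whose bond to S2 breaks. Each reaction gives sulfur dioxide, which holds S2 and O3, and a diene with the carbon chain C1, C6, C4, C8. The diene of the hydrogen member has no substituent; that of the 4-methoxyphenyl member bears the 4-methoxyphenyl group on C6, an inner carbon of the chain.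

Two barriers that lie 1.0 kcal/mol or less apart count as too close to call; each structure is the one optimised in the gas phase, with the solvent model added by a single-point calculation; every barrier below is an electronic energy at B3LYP-D3(BJ)/def2-SVP; the two barriers have the same kind of zero: the reactant at its lowest located minimum. The hydrogen member's barrier stands at 21.5 kcal/mol and the 4-methoxyphenyl member's at 18.4 kcal/mol in the gas phase; between the two lies a gap of 3.1 kcal/mol, the 4-methoxyphenyl member being the lower. The barriers in a conductor-like polarizable continuum model of acetonitrile are 21.3 kcal/mol for the hydrogen member and 18.0 kcal/mol for the 4-methoxyphenyl member; the 4-methoxyphenyl member's is the lower by 3.3 kcal/mol. Set against the gas phase, the conductor-like model of acetonitrile moves the hydrogen member's barrier by -0.2 kcal/mol and the 4-methoxyphenyl member's by -0.4 kcal/mol; with its sign, as the 4-methoxyphenyl member's barrier less the hydrogen member's, the gap reads -3.1 kcal/mol and then -3.3 kcal/mol: a move of 0.2 kcal/mol. Among 289 counted pairs that 249 reactions of the class form, by size, the median move is 0.5 kcal/mol for a barrier and 0.4 kcal/mol for a gap, and eight gaps of ten move by 0.9 kcal/mol or less; 148 of the pairs have a gap that is called in the gas phase: in the conductor-like model of acetonitrile the order is kept in 124 of these, turned round in none and too close to call in 24; this pair is one of those counted. When a further pair of the class is taken up, the gap in the gas phase stands for the gap in the conductor-like model of acetonitrile, give or take 0.9 kcal/mol in eight cases of ten; a single barrier moves further, though by less than twice as much: 0.5 kcal/mol in the median against 0.4 kcal/mol; these numbers leave aside how near the continuum model comes to the truth. For this pair the gap's move is 0.2 kcal/mol: within the 0.9 kcal/mol that covers eight cases of ten; the pair's order holds: the 4-methoxyphenyl member has the lower barrier in the gas phase and in the conductor-like model of acetonitrile.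

How often such an estimate holds was counted on some computed cases of the class; for further cases it may hold less often.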